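How high is the barrier in the step drawn here? `[RhH2+:4]<-1<-2(<-[P:6](c3c([P:1]1(C)C)cccc3)(C)C)(<-[OH]C)<-[CH:3](=[CH2:2]2)Cn1cc(cc1)N1C[C@@H](OC1=O)COC>>[RhH+:4]<-1(<-[OH]C)(<-[P:6](C)(C)c2ccccc2[P:1]1(C)C)[C@H:3](Cn1ccc(c1)N1C[C@H](COC)OC1=O)[CH3:2]` Behind the energies and coordinates stands OrbMol v2 (a neural network potential). An arrow in the drawing marks a ligand atom that lends electrons to the metal, and arrows from neighbouring carbons stand for one side-on hold. What happens here is a hydride shift from a cationic rhodium dihydride to the end carbon of a bound alkene. In the starting complex Rh4 holds bis(dimethylphosphino)benzene and methanol. The benzene ring carries P1 and P6 on neighbouring carbons, each phosphorus with a pair of methyl groups, and both phosphorus atoms sit on Rh4 as a chelate. Methanol sits on Rh4 through its oxygen. The metal also carries the alkene C3-C2, H4 and another hydrogen, which stays in place throughout the step. C2 is the terminal methylene carbon of the alkene. C3 bears a methylene group leading to the nitrogen of a pyrrole ring, and that ring carries an oxazolidinone, attached through its nitrogen and bearing a methoxymethyl arm on the ring carbon next to its ring oxygen. In the final drawing C3 is an alkyl carbon on Rh4 and a new stereocentre, and C2 is a methyl group. C2-H4 forms, and Rh4-H4 and Rh4-C2 pass into an agostic contact.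

Does the alkene have to turn before the hydrogen can move? The alkene starts lined up with the bond from Rh4 to H4, so no turn is in the barrier. What remains between the metal and the new bond at the end? The drawing omits it, but at the end H4 and C2 are still held by Rh4, an agostic contact. How many ligand arrangements enter the calculation? One arrangement of the ligands was computed. Does the cation have a partner? The whole is a cation with one charge, computed without a counterion.

The shape along the path begins with the atoms that take part directly. Rh4-H4 runs from 1.58 Å through 1.61 Å at the saddle to 1.84 Å. Rh4-C2 comes to 2.24 Å in the transition state, against 2.26 Å in the reactant form and 2.31 Å in the product form. In the product form C2-H4 is 1.19 Å. No length is given for C2-H4 in the transition structure, where the method is less certain. The carbon frame comes next. C3-C2 is 1.38 Å in the reactant form, 1.42 Å in the transition state and 1.50 Å in the product form. Rh4-C3 moves from 2.18 Å at the saddle to 2.08 Å in the product form. The chelate follows, with each phosphorus taken in turn. In the reactant form Rh4-P6 is 2.36 Å, at the transition state 2.33 Å, in the product form 2.24 Å. At the transition state Rh4-P1 stands at 2.28 Å; it is 2.25 Å in the reactant form and 2.34 Å in the product form.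

The energies come last, after remarks on the method. OrbMol v2 imitates ωB97M-V/def2-TZVPD, and a small network trained at that level on like steps corrected the electronic energies. Electronic energies contain no zero-point energy, and a hydrogen moves in this step. Gas-phase electronic energy is meant, counted from the starting form. The hydrogen crosses a 2.5 kcal/mol barrier. One initial conformer lies behind the barrier. Counted from the start, the final form is 3.7 kcal/mol lower. The same saddle point gives a barrier of 6.2 kcal/mol for the way back. In one direction, forward or back, the barrier is near the error of the method. Just this step of the cycle was computed.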